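Student: Which bonds have to be made and which broken in `C=C/[CH:4]=[N+:7](/C)[O-:2].COC[C:9]#[N:3]>>C=C[C@@H:4]1[N:7](C)[O:2][C:9](COC)=[N:3]1`?

Tutor: Two bonds have to be made, C4-N3 and O2-C9, and none has to be broken outright. As drawn, from left to right, this step is a 1,3-dipolar cycloaddition of a nitrone to a nitrile. On the left stand two molecules. One is the nitrone: C4 carries a hydrogen and a vinyl group and is double-bonded to N7, while N7 also carries a methyl group and O2. The drawing puts a formal positive charge on N7 and a formal negative charge on O2. The other molecule is the nitrile: C9 carries a methoxymethyl group and is triple-bonded to N3, which has no further substituent. On the right stands one molecule with a five-membered ring. Its ring runs from C4 to N7, to O2, to C9, to N3 and back to C4. C4-N7 drops to a single bond, and N3-C9 drops to a double bond. N7 and O2 are uncharged in the product as drawn. C4 there bears a hydrogen, the vinyl group, N7 and N3, and the drawing gives this centre one configuration.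

All energies are electronic energies in the gas phase; the two levels differ in how the energy is computed, not in the structures: the geometries are those of B3LYP-D3(BJ)/def2-SVP; a reaction energy is the difference between the separate, relaxed molecules of the two sides. This step's reaction energy is -21.0 kcal/mol at M06-2X/def2-TZVP and -23.7 kcal/mol at ωB97M-V/def2-TZVP: the reaction energy shifts by -2.7 kcal/mol. For this class (67 counted steps), the same change of level shifts the reaction energy by -1.9 kcal/mol in the median, by -2.5 kcal/mol to -1.3 kcal/mol in eight of ten; this step is among those counted and lies under that span. With a further step of this class in hand, its reaction energy at M06-2X/def2-TZVP less 1.9 kcal/mol stands for the one at ωB97M-V/def2-TZVP, usually to within 0.6 kcal/mol, as far as that span reaches from the median; such a margin covers the move from one level to the other and says nothing of the error left at the second. Applied to this step, the rule turns -21.0 kcal/mol into -22.9 kcal/mol (less 1.9 kcal/mol); the value computed at ωB97M-V/def2-TZVP is -23.7 kcal/mol, 0.8 kcal/mol away, outside the margin.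

How often such an estimate holds was counted on some computed cases of the class; for further cases it may hold less often.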